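`F[C:8](F)(F)[S@+:7]([CH2-:4])[CH2:2][CH3:5]>>F[C:8](F)(F)[S:7][CH3:4].[CH2:2]=[CH2:5]`

`O=[N+]([O-])c1cc[c:8]([S@@+:7]([CH2-:4])[CH2:2][CH3:5])cc1>>O=[N+]([O-])c1cc[c:8]([S:7][CH3:4])cc1.[CH2:2]=[CH2:5]`

The two reactions drawn here belong to one class: read from left to right, each is an alpha',beta elimination of a free sulfonium ylide over five centres, the ylide carbon taking the beta hydrogen, giving an alkene and a sulfide.

The single change between the two structures is the group on S7: a trifluoromethyl group in the trifluoromethyl member, a 4-nitrophenyl group in the 4-nitrophenyl member. In each reactant, S7 is a sulfonium centre with a formal positive charge and three carbon substituents. One is C4, the ylide carbon, a methylene carbon with a formal negative charge. The second is an ethyl group, attached through C2, whose terminal carbon C5 carries H5. The third is the varied group, attached through C8. In the trifluoromethyl member, C8 bears three fluorine atoms; in the 4-nitrophenyl member, C8 is a ring carbon, and the nitro group stands on the ring position opposite it. The bond changes are the same in both reactions: H5-C4 forms, H5-C5 breaks, C2-S7 breaks, and C5-C2 rises to a double bond. C8 is bonded directly to S7, the atom at which C2-S7 breaks. The products are ethene, from C2 and C5, and a sulfide in which S7 keeps C8 and C4, with C4 now a methyl carbon holding the former H5: methyl trifluoromethyl sulfide from the trifluoromethyl member, methyl 4-nitrophenyl sulfide from the 4-nitrophenyl member.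

Each structure is optimised at B3LYP-D3(BJ)/def2-SVP, and the harmonic frequencies are computed on it at the same level; either member's barrier starts from the reactant at its lowest located minimum; the barriers are given at B3LYP-D3(BJ)/def2-SVP, in the gas phase, all of them; gaps of 1.0 kcal/mol or less are left uncalled; for the free energies every molecule counts as an ideal gas at 1 atm and 298.15 K. The trifluoromethyl member's barrier stands at 13.3 kcal/mol and the 4-nitrophenyl member's at 12.3 kcal/mol in electronic energy, a gap of 1.0 kcal/mol: too close to call. The trifluoromethyl member comes to a barrier of 11.8 kcal/mol in free energy, the 4-nitrophenyl member to one of 10.0 kcal/mol: the 4-nitrophenyl member has the lower barrier, by 1.8 kcal/mol. From electronic energy to free energy the trifluoromethyl member's barrier moves by -1.5 kcal/mol and the 4-nitrophenyl member's by -2.3 kcal/mol; with its sign, as the 4-nitrophenyl member's barrier less the trifluoromethyl member's, the gap reads -1.0 kcal/mol and then -1.8 kcal/mol: a move of 0.8 kcal/mol. Taking the counted pairs of the class together, 40 pairs of 33 reactions, by size, the median move is 2.1 kcal/mol for a barrier and 0.4 kcal/mol for a gap, and eight gaps of ten move by 0.8 kcal/mol or less; where the gap is called in electronic energy, in 24 pairs, the order holds in free energy in 21, turns in none and is too close to call in 3; this pair is one of those counted. When a further pair of the class is taken up, the estimate of the gap in free energy is the gap in electronic energy, to within 0.8 kcal/mol in eight cases of ten; a single barrier is another matter: its median move, 2.1 kcal/mol, is at least twice the gap's, 0.4 kcal/mol; none of these numbers says how accurate the harmonic treatment is. This pair's gap moves by 0.8 kcal/mol, within the allowance of 0.8 kcal/mol; and an order that cannot be called in electronic energy is called in free energy: the lower barrier is the 4-nitrophenyl member's.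

How often such an estimate holds was counted on some computed cases of the class; for further cases it may hold less often.

With the geometries unchanged, a better level, ωB97M-V/def2-TZVP, gives electronic barriers of 21.9 kcal/mol for the trifluoromethyl member and 20.6 kcal/mol for the 4-nitrophenyl member.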